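A: Take the chloro member, `O=[c:5]1[o:2][n:1][c:4](-[c:3]2ccc(Cl)o2)[o:6]1`. The reacting atoms belong to the five-membered ring or touch it. C4 carries the furan through C3, N1 sits next to C4, and O2 sits next to N1. C5 bears the exocyclic carbonyl oxygen, and O6 links C5 back to C4.

B: And the group that varies?

A: It stands on the furan carbon that shares the furan oxygen with C3, outside the reacting atoms. The eight groups are chloro, trimethylsilyl, phenyl, tert-butoxy, trifluoromethyl, methyl, acetyl and methoxy. Drawn out, the methoxy member is `COc1ccc(-c2noc(=O)o2)o1` and the trifluoromethyl member is `O=c1onc(-c2ccc(C(F)(F)F)o2)o1`. As drawn, the methoxy and tert-butoxy groups attach through oxygen, and the trimethylsilyl group attaches through silicon. The phenyl, trifluoromethyl, methyl and acetyl groups attach through carbon, and the chloro group is a halogen directly on the furan.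

B: What happens to the ring?

A: For the chloro member the labelled step is `O=[c:5]1[o:2][n:1][c:4](-[c:3]2ccc(Cl)o2)[o:6]1>>O=[C:5]=[O:2].Clc1cc[c:3]([N:1]=[C:4]=[O:6])o1`. C3-N1 forms as the one new bond. C3-C4, N1-O2 and C5-O6 break. C4-O6 rises to a double bond, and O2-C5 rises to a double bond. The ring leaves carbon dioxide and a furan with an isocyanate on C3, here `O=C=Nc1ccc(Cl)o1`. All eight members change these same bonds.

B: What would one expect from the structures alone, before any energy?

A: The forecaster pictured C3 shifting onto an electron-poor N1. The forecaster expected partial positive character on C3 at the transition state. It reasoned that a more electron-rich furan should give a lower barrier. The group at the other end of the furan should pass its effect to C3 through direct conjugation.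

B: And group by group?

A: The alkoxy groups should donate most strongly, with methoxy expected just below tert-butoxy. Methyl should donate modestly, and phenyl should come behind it. Trimethylsilyl should be roughly neutral. Chloro should withdraw a little and raise the barrier above that neutral case. Acetyl should withdraw strongly, and trifluoromethyl should give the highest barrier of all. The forecaster expected that the barriers would rise through methoxy, tert-butoxy, methyl, phenyl, trimethylsilyl, chloro, acetyl and trifluoromethyl in that order.

B: How are the energies counted?

A: Unless something else is named, an energy here is an electronic energy at ωB97M-V/def2-TZVP on geometries from B3LYP-D3(BJ)/def2-SVP in the gas phase, and a barrier is counted from the reactant at its lowest located minimum.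

B: Then the barriers of all eight.

A: On the ordering of the barriers, the blind forecast that the barriers would rise in the order the methoxy member, the tert-butoxy member, the methyl member, the phenyl member, the trimethylsilyl member, the chloro member, the acetyl member and the trifluoromethyl member holds as far as the calculation tells them apart: in rising order of the barrier in electronic energy above the reactant at its lowest located minimum at ωB97M-V/def2-TZVP//B3LYP-D3(BJ)/def2-SVP in the gas phase: the tert-butoxy member, 42.1 kcal/mol, and the methoxy member, 42.2 kcal/mol, about the same; the chloro member, 43.3 kcal/mol, and the methyl member, 43.3 kcal/mol, and the phenyl member, 43.5 kcal/mol, and the trifluoromethyl member, 43.6 kcal/mol, and the trimethylsilyl member, 43.6 kcal/mol, and the acetyl member, 43.7 kcal/mol, about the same.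

B: And the width of the series?

A: The calculation gives a range of 1.6 kcal/mol between the lowest and the highest value of the barrier in electronic energy above the reactant at its lowest located minimum at ωB97M-V/def2-TZVP//B3LYP-D3(BJ)/def2-SVP in the gas phase in the series. By bond order is meant the Wiberg bond order in the IAO basis, by charge the IAO charge, at B3LYP-D3(BJ)/def2-SVP.

B: Where along the path does the saddle point sit?

A: The transition state is central in all eight members. Take one saddle point: the optimised structure has 2.09 Å for C3-N1 and 1.49 Å for C3-C4 and 1.93 Å for N1-O2 and 2.02 Å for C5-O6 at the transition state of the chloro member. At the transition state of the chloro member, C3-N1 is less advanced than N1-O2, and at the transition state of the chloro member, C3-N1 is less advanced than C5-O6. C3-C4 and C3-N1 are about equally far along at the transition state of the chloro member.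

B: And the methoxy member?

A: N1-O2 and C5-O6 are about equally far along at the transition state of the methoxy member. At the transition state of the methoxy member, C3-N1 is less advanced than C5-O6.

B: Let us follow one distance through all eight. Take C5-O6.

A: Across the members the saddle points carry C5-O6 measuring 2.02 Å at the transition state of the chloro member, C5-O6 measuring 1.99 Å at the transition state of the trimethylsilyl member and C5-O6 measuring 1.95 Å at the transition state of the phenyl member. Next come C5-O6 measuring 1.82 Å at the transition state of the tert-butoxy member, C5-O6 measuring 2.12 Å at the transition state of the trifluoromethyl member and C5-O6 measuring 1.97 Å at the transition state of the methyl member. The remaining two are C5-O6 measuring 2.09 Å at the transition state of the acetyl member and C5-O6 measuring 1.86 Å at the transition state of the methoxy member.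

B: Does the C5-O6 distance at the transition state go along with the barrier?

A: Among the eight members, in every pair that differs in both, the lower barrier in electronic energy above the reactant at its lowest located minimum at ωB97M-V/def2-TZVP//B3LYP-D3(BJ)/def2-SVP in the gas phase goes with the shorter C5-O6 distance at the transition state.

B: Now the charge on O2 at those saddle points.

A: The calculation assigns O2 with a charge of -0.31 e at the transition state of the chloro member, O2 with a charge of -0.32 e at the transition state of the trimethylsilyl member and O2 with a charge of -0.33 e at the transition state of the phenyl member. Next stand O2 with a charge of -0.36 e at the transition state of the tert-butoxy member, O2 with a charge of -0.29 e at the transition state of the trifluoromethyl member and O2 with a charge of -0.33 e at the transition state of the methyl member. The remaining two are O2 with a charge of -0.30 e at the transition state of the acetyl member and O2 with a charge of -0.35 e at the transition state of the methoxy member.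

B: Does the charge on O2 at the transition state go along with the barrier?

A: Among the eight members, in every pair that differs in both, the lower barrier in electronic energy above the reactant at its lowest located minimum at ωB97M-V/def2-TZVP//B3LYP-D3(BJ)/def2-SVP in the gas phase goes with the more negative charge on O2 at the transition state; in two further pairs the barrier differs though that charge does not.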